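`CC[C@H:1]([CH2:9][CH:5]=[CH2:8])[CH:6]=[CH2:4]>>CC/[CH:1]=[CH:6]\[CH2:4][CH2:8][CH:5]=[CH2:9]`

`FC(F)(F)[C@H:1]([CH2:9][CH:5]=[CH2:8])[CH:6]=[CH2:4]>>FC(F)(F)/[CH:1]=[CH:6]\[CH2:4][CH2:8][CH:5]=[CH2:9]`

The pair shown is made of two reactions of a single class: from left to right as drawn, a Cope rearrangement each time.

The ethyl member and the trifluoromethyl member share the same six reacting carbons, C1, C6, C4, C9, C5 and C8, and in each of them one open-chain molecule stands on the left-hand side and one open-chain molecule on the right-hand side. On the left-hand side, C1 is bonded to both C9 and C6, and the six labelled atoms run in the chain C8, C5, C9, C1, C6, C4, with double bonds C8-C5 and C6-C4 at its two ends. On the right-hand side, the same atoms run in the chain C1, C6, C4, C8, C5, C9. The new bond is C8-C4, and C9-C1 is lost. C5-C9 rises to a double bond, and so does C1-C6. C8-C5 drops to a single bond, and so does C6-C4. The one group that is changed is the group on C1: an ethyl group in the ethyl member, a trifluoromethyl group in the trifluoromethyl member. On both sides of each reaction this group is bonded directly to C1, an atom whose bonds change. C1 holds C9 on the left-hand side and is a carbon of the double bond to C6 on the right-hand side.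

Only the kind of energy changes; level and medium stay B3LYP-D3(BJ)/def2-SVP and the gas phase; a reaction energy is, for both members, the difference between the reactant and the product, each at its lowest located minimum, left-hand side subtracted from right-hand side; the four numbers rest on the structures optimised at B3LYP-D3(BJ)/def2-SVP, on which the harmonic frequencies are computed at the same level; two reaction energies within 1.0 kcal/mol of each other are too close to call; otherwise the more negative one is named as the lower; in the zero-point-corrected energy each molecule's electronic energy is raised by the zero-point energy of its harmonic vibrations.

In electronic energy the reaction energy of the ethyl member is -2.0 kcal/mol and that of the trifluoromethyl member 1.6 kcal/mol; the difference comes to 3.6 kcal/mol, and the lower value belongs to the ethyl member.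

The ethyl member has a reaction energy of -1.6 kcal/mol in the zero-point-corrected energy, the trifluoromethyl member one of 1.8 kcal/mol; the two differ by 3.4 kcal/mol, with the ethyl member the lower.

The difference, the trifluoromethyl member's reaction energy less the ethyl member's, is itself a reaction energy: that of a formal exchange, the trifluoromethyl member's reaction run forwards and the ethyl member's run backwards.

The step from electronic energy to the zero-point-corrected energy changes the reaction energy of the ethyl member by +0.4 kcal/mol and that of the trifluoromethyl member by +0.2 kcal/mol; the difference was +3.6 kcal/mol and becomes +3.4 kcal/mol: a change of 0.2 kcal/mol.

In this class, where 218 pairs of 172 reactions are counted, the median shift of a reaction energy is 0.4 kcal/mol in size, the median change of a difference 0.2 kcal/mol; eight in ten differences change by 0.4 kcal/mol or less; a lower member is named in electronic energy in 157 pairs; in the zero-point-corrected energy that member stays lower in 149, gives way in none, and the call is too close in 8; this pair was itself counted.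

For one more pair from the class, the difference in electronic energy serves as the estimate in the zero-point-corrected energy, to within 0.4 kcal/mol eight times out of ten; of the 157 ranked pairs the ranking survives in 149; one reaction energy alone shifts by 0.4 kcal/mol in the median, at least double the 0.2 kcal/mol of a difference; whether the harmonic treatment is right in itself, these counts do not say.

In this pair the difference changes by 0.2 kcal/mol, within the rule's 0.4 kcal/mol; in electronic energy as in the zero-point-corrected energy, the lower reaction energy belongs to the ethyl member.

How often such an estimate holds was counted on some computed cases of the class; for further cases it may hold less often.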